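Look at the two molecules as drawn, and start with what sits on the reacting atoms. In `C1CC1[C:4]#[N+:9][O-:1]` you find a cyclopropyl ring on C4; C4 is triply bonded to N9, N9 carries a positive formal charge, and O1 beside it carries a negative one. In `COC[C:7]#[CH:5]` a methoxymethyl group sits on C7, and C7 is triply bonded to C5, which bears a hydrogen. What does that give you? One molecule offers two ends, C4 and O1, joined through N9. The other offers the two carbons of its triple bond, one substituted and one carrying a hydrogen. Two ends can meet two carbons in two ways, and that is your fork.

Here is one way: `C1CC1[C:4]#[N+:9][O-:1].COC[C:7]#[CH:5]>>COC[c:7]1[o:1][n:9][c:4](C2CC2)[cH:5]1`. C4-C5 forms and O1-C7 forms. The substituted carbon goes to the oxygen, and that gives this path its name: substituted carbon at oxygen. Here is the other way: `C1CC1[C:4]#[N+:9][O-:1].COC[C:7]#[CH:5]>>COC[c:7]1[c:4](C2CC2)[n:9][o:1][cH:5]1`. C4-C7 forms and O1-C5 forms. The substituted carbon now goes to a carbon, and this path is called substituted carbon at carbon. Now read the two products, `COCc1cc(C2CC2)no1` and `COCc1conc1C1CC1`. Each is a five-membered ring with oxygen and nitrogen side by side. In the one, the ring carbon with the hydrogen stands between the two carbons that carry the groups. In the other, the two groups sit on adjacent ring carbons. At both transition states the reacting atoms form a ring of five atoms.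

What is open, then? How far have the new bonds come at each transition state? How high is each barrier? Which path comes out favoured, and what tells the two transition states apart?

To follow the bonds you need a yardstick: by bond order is meant the Wiberg bond order in the IAO basis, at B3LYP-D3(BJ)/def2-SVP. Begin with the substituted carbon at oxygen path. How far has each new bond come? C4-C5 has covered 21% of the way to its product bond order at the transition state of the substituted carbon at oxygen path. Beside it, O1-C7 has covered 15% of the way to its product bond order. Before any height, you need one convention: the level is ωB97M-V/def2-TZVP//B3LYP-D3(BJ)/def2-SVP in the gas phase and the energies are given in electronic energy, unless something else is named; a barrier is counted from the separated molecules. This path has a barrier on the substituted carbon at oxygen path of 8.1 kcal/mol in electronic energy above the separated molecules at B3LYP-D3(BJ)/def2-SVP in the gas phase.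

Turn to the substituted carbon at carbon path and ask the same two questions. C4-C7 has covered 20% of the way to its product bond order at the transition state of the substituted carbon at carbon path. Beside it, O1-C5 has covered 17% of the way to its product bond order. This path has a barrier on the substituted carbon at carbon path of 9.5 kcal/mol in electronic energy above the separated molecules at B3LYP-D3(BJ)/def2-SVP in the gas phase.

Now the verdict. Going from the substituted carbon at oxygen path to the substituted carbon at carbon path raises the barrier in electronic energy above the separated molecules at ωB97M-V/def2-TZVP//B3LYP-D3(BJ)/def2-SVP in the gas phase by 1.6 kcal/mol, from 12.1 kcal/mol to 13.7 kcal/mol. In the calculation, the substituted carbon at oxygen path is favoured over the substituted carbon at carbon path, of the paths computed.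

What tells the two transition states apart? Take position on the path. The transition state is early in both paths. Next, ask how much bond change has happened at each. The mean share of their change in bond order that the two forming bonds have made at the transition state of the substituted carbon at oxygen path, 18%, and that at the transition state of the substituted carbon at carbon path, 19%, are about the same. How evenly do the two new bonds grow on each path? The synchronicity at the transition state of the substituted carbon at carbon path, 0.92, is larger than that at the transition state of the substituted carbon at oxygen path, 0.83. Look at the pair on one path: C4-C7 and O1-C5 are about equally far along at the transition state of the substituted carbon at carbon path. And what of the two products against the starting pair? The reaction energy in electronic energy between the separate, relaxed molecules of the two sides at ωB97M-V/def2-TZVP//B3LYP-D3(BJ)/def2-SVP in the gas phase on the substituted carbon at oxygen path, -86.1 kcal/mol, and that on the substituted carbon at carbon path, -85.3 kcal/mol, are about the same.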